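In `N#C[c:4]1[cH:2][cH:7]o[cH:1]1.COC[C:9](C)=[S:3]>>COC[C@@:9]1(C)[C@H:1]2O[C@H:7]([CH:2]=[C:4]2C#N)[S:3]1` two bonds have to be made: C1-C9 forms and C7-S3 forms. Is anything broken outright? Nothing is: C9-S3 drops to a single bond, C1-C4 drops to a single bond, C2-C7 drops to a single bond, and C4-C2 rises to a double bond.

Now look at the five-membered ring of `N#C[c:4]1[cH:2][cH:7]o[cH:1]1`. The cyano group stands on C4. Both C1 and C7 are bonded to the ring oxygen, but only C1 is bonded to C4. The other molecule, `COC[C:9](C)=[S:3]`, can meet those two carbons in two ways. In one orientation C9 bonds to C1 and S3 bonds to C7, and two paths go this way: the exo sulfur opposite inner substituent path and the endo sulfur opposite inner substituent path. In the other orientation C7-C9 forms and C1-S3 forms, and again two paths go this way: the exo sulfur near inner substituent path and the endo sulfur near inner substituent path. At each of the four transition states the reacting atoms form a ring of six atoms. You now have two questions to keep in mind. Which of the four paths has the lowest barrier? And what tells their transition states apart?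

Follow each path to its saddle point, beginning with the exo path of the opposite pair. The calculation shows C1-C9 at 2.06 Å and C7-S3 at 2.49 Å at the transition state of the exo sulfur opposite inner substituent path. You also need a measure of progress, and here the bond orders are of Wiberg's kind, in the IAO basis, at B3LYP-D3(BJ)/def2-SVP. How far along are these two bonds? C1-C9 has made 50% of its change in bond order at the transition state of the exo sulfur opposite inner substituent path, and C7-S3 has made 38% of its change in bond order.

Turn to the exo path of the near pair. The optimised structure has C7-C9 at 2.11 Å and C1-S3 at 2.39 Å at the transition state of the exo sulfur near inner substituent path. As for progress, C7-C9 has made 46% of its change in bond order, and C1-S3 has made 44% of its change in bond order.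

What about the endo path of the opposite pair? Its saddle point has C1-C9 at 2.05 Å and C7-S3 at 2.50 Å at the transition state of the endo sulfur opposite inner substituent path. Here C1-C9 has made 50% of its change in bond order, and C7-S3 has made 37% of its change in bond order.

The endo path of the near pair remains. You find C7-C9 at 2.10 Å and C1-S3 at 2.41 Å at the transition state of the endo sulfur near inner substituent path. In terms of progress, C7-C9 has made 47% of its change in bond order, and C1-S3 has made 43% of its change in bond order.

Now for the energies. Energies are given in electronic energy at ωB97M-V/def2-TZVP//B3LYP-D3(BJ)/def2-SVP in the gas phase and a barrier is counted from the separated molecules, unless something else is named. How high is each barrier? In rising order of the barrier in electronic energy above the separated molecules at ωB97M-V/def2-TZVP//B3LYP-D3(BJ)/def2-SVP in the gas phase: the endo sulfur opposite inner substituent path, 8.7 kcal/mol; the exo sulfur opposite inner substituent path, 10.3 kcal/mol, and the endo sulfur near inner substituent path, 10.5 kcal/mol, and the exo sulfur near inner substituent path, 11.0 kcal/mol, about the same.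

Set the two paths of the opposite pair side by side: the endo sulfur opposite inner substituent path is favoured over the exo sulfur opposite inner substituent path, of the paths computed. In numbers, the barrier in electronic energy above the separated molecules at ωB97M-V/def2-TZVP//B3LYP-D3(BJ)/def2-SVP in the gas phase of the endo sulfur opposite inner substituent path lies 1.6 kcal/mol below that of the exo sulfur opposite inner substituent path.

Now bring in the near pair. The barrier in electronic energy above the separated molecules at ωB97M-V/def2-TZVP//B3LYP-D3(BJ)/def2-SVP in the gas phase of the endo sulfur opposite inner substituent path lies 1.8 kcal/mol below that of the endo sulfur near inner substituent path. The barrier in electronic energy above the separated molecules at ωB97M-V/def2-TZVP//B3LYP-D3(BJ)/def2-SVP in the gas phase of the endo sulfur opposite inner substituent path lies 2.3 kcal/mol below that of the exo sulfur near inner substituent path. Across the four paths the calculation has a range of 2.3 kcal/mol between the lowest and the highest value of the barrier in electronic energy above the separated molecules at ωB97M-V/def2-TZVP//B3LYP-D3(BJ)/def2-SVP in the gas phase in the series.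

Each path ends in its own product, so what energy comes with each one? The two paths that close C1-C9 come to a reaction energy of -15.4 kcal/mol in electronic energy between the separate, relaxed molecules of the two sides at ωB97M-V/def2-TZVP//B3LYP-D3(BJ)/def2-SVP in the gas phase on the exo sulfur opposite inner substituent path and a reaction energy of -16.3 kcal/mol in electronic energy between the separate, relaxed molecules of the two sides at ωB97M-V/def2-TZVP//B3LYP-D3(BJ)/def2-SVP in the gas phase on the endo sulfur opposite inner substituent path. The two paths that close C7-C9 come to a reaction energy of -14.6 kcal/mol in electronic energy between the separate, relaxed molecules of the two sides at ωB97M-V/def2-TZVP//B3LYP-D3(BJ)/def2-SVP in the gas phase on the exo sulfur near inner substituent path and a reaction energy of -14.7 kcal/mol in electronic energy between the separate, relaxed molecules of the two sides at ωB97M-V/def2-TZVP//B3LYP-D3(BJ)/def2-SVP in the gas phase on the endo sulfur near inner substituent path.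

Back to the saddle points, then. How do the two new bonds compare on the near pair? At the transition state of the exo sulfur near inner substituent path, C7-C9 and C1-S3 are about equally far along, and C7-C9 and C1-S3 are about equally far along at the transition state of the endo sulfur near inner substituent path. And where does each saddle point sit along its path? The transition state is central in all four paths.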